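`O=c1o[cH:1][cH:6][cH:4][c:5]1C(F)(F)F.CS[C:7]#[C:2]C`

Which bonds have to be made and broken between C5, C2, C1 and C7 in `O=c1o[cH:1][cH:6][cH:4][c:5]1C(F)(F)F.CS[C:7]#[C:2]C>>CS[C:7]1=[C:2](C)[C@:5]2(C(F)(F)F)C(=O)O[C@H:1]1[CH:6]=[CH:4]2`?

The step drawn here, read from left to right, is a Diels-Alder reaction of a 2-pyrone with an alkyne.

C5-C2 and C1-C7 are the two new bonds on the product side. As drawn, the step cuts no link between two atoms outright, and each atom of both reactants stands in the one product.

What are the two molecules on the left? The pyrone is a six-membered ring of five carbons and one oxygen. Its ring oxygen is bonded to the carbonyl carbon and to C1; from C1 the ring runs through C6 and C4 to C5, and C5 is bonded to the carbonyl carbon. C1, C6 and C4 each bear one hydrogen, and C5 bears the trifluoromethyl group. The alkyne is an open chain in which C7 bears a methylthio group, C2 bears a methyl group, and C2-C7 is a triple bond.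

What happens to the multiple bonds? In the pyrone, C6-C1 and C5-C4 are drawn double. C6-C1 drops to a single bond. C5-C4 drops to a single bond. C4-C6 rises to a double bond. C2-C7 is a double bond in the product.

What is the molecule on the right? It is a single bicyclic compound with C5 and C1 as bridgeheads and three bridges of two atoms each: C2 with C7, C4 with C6, and the carbonyl carbon with the ring oxygen. C5 now has four carbon neighbours: C2, C4, the carbonyl carbon and the carbon of the trifluoromethyl group. C1 has C6, C7, the ring oxygen and its hydrogen as neighbours.

The comparison is of electronic energies in the gas phase; the geometries come from B3LYP-D3(BJ)/def2-SVP and stay the same at both levels; reaction energies are differences between the separate, relaxed molecules of the two sides. This step's reaction energy is -37.3 kcal/mol at B3LYP-D3(BJ)/def2-SVP and -39.1 kcal/mol at ωB97M-V/def2-TZVP: the reaction energy shifts by -1.8 kcal/mol. Within the class, over 389 counted steps, the median shift is -2.1 kcal/mol, with eight of ten between -3.2 kcal/mol and -1.2 kcal/mol; this step is among those counted and lies inside that span. With a further step of this class in hand, the reaction energy at ωB97M-V/def2-TZVP is estimated as the one at B3LYP-D3(BJ)/def2-SVP less 2.1 kcal/mol, with a margin of 1.1 kcal/mol, as far as that span reaches from the median; it is the shift's spread that the margin measures: how near either level comes to the true value is another matter. On this step: -37.3 kcal/mol less 2.1 kcal/mol gives -39.4 kcal/mol, where ωB97M-V/def2-TZVP gives -39.1 kcal/mol, a gap of 0.3 kcal/mol, inside the margin.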